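`C=[C:3]([O:2][C:4](N)=O)[O:8]N`

Which bonds have to be made and broken between C4, O2, C3 and O8 in `C=[C:3]([O:2][C:4](N)=O)[O:8]N>>N[O:8][C:4](N)=O.C=[C:3]=[O:2]`, and what barrier does this step carry?

By its class are meant the steps of two public data sets, computed anew, that share its pattern of bonds formed, broken and changed in order between the same elements.

The reactant `C=[C:3]([O:2][C:4](N)=O)[O:8]N` is one open-chain molecule. C3 carries a methylene end through a carbon-carbon double bond and has two single bonds to oxygen, one to O2 and one to O8. O2 joins C3 to C4, and so links the vinyl part of the molecule to a carbamoyl part. C4 is a carbonyl carbon: beyond O2 it bears a doubly bonded oxygen and an amino group. O8 has two neighbours, C3 and the nitrogen of a second amino group, and this nitrogen-oxygen bond stays intact in the step. The methylene end, the carbonyl oxygen and the amino group on C4 also keep their drawn bonds, and every hydrogen stays on its atom.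

The answer to the first part of the question is one bond made and two broken, all in the same step. C4-O8 forms, C4-O2 breaks and C3-O8 breaks, while C3-O2 rises to a double bond. O8 with its amino group thus passes from C3 to C4, and O2 stays on C3. At the saddle point the reacting atoms C3, O2, C4 and O8 form a ring of four atoms. One molecule gives two: `N[O:8][C:4](N)=O`, in which C4 now bears O8 in place of O2, and ketene `C=[C:3]=[O:2]`, in which C3 now bears the methylene end and O2 through two double bonds.

Barriers from the minimum at the reactant end of the path, in electronic energy, in the gas phase, on geometries optimised at B3LYP-D3(BJ)/def2-SVP.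

-1.1 kcal/mol: by so much this step's barrier moves from B3LYP/def2-SVP, 43.7 kcal/mol, to B3LYP-D3(BJ)/def2-SVP, 42.6 kcal/mol.

Eight of ten of the 112 steps of its class computed alike show a move between -1.5 kcal/mol and -0.1 kcal/mol, with a median of -0.7 kcal/mol: this step lies inside that span.

The barrier at B3LYP/def2-SVP with the class's median added came within 0.8 kcal/mol of the barrier at B3LYP-D3(BJ)/def2-SVP in eight of ten or more of these steps: allow for as much on a next step of the class.

For this step too the sum came within the allowance: 43.0 kcal/mol, 0.4 kcal/mol from its barrier at B3LYP-D3(BJ)/def2-SVP; taken as it is, the barrier at B3LYP/def2-SVP misses that at B3LYP-D3(BJ)/def2-SVP by 1.1 kcal/mol; this step is one of the 112 steps counted.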